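The question: how high is the barrier of the step below, and how does that number depend on the kind of energy and the level quoted?

The step as drawn is `Fc1cccc([C:9](=[CH:10]/[CH:2]=[CH2:4])/[CH:11]=[CH:5]\[CH3:1])c1>>Fc1cccc([C:9](/[CH:10]=[CH:2]\[CH3:4])=[CH:11]/[CH:5]=[CH2:1])c1`. On the left, C1 is a methyl carbon at one end of a seven-carbon chain that runs through C5, C11, C9, C10 and C2 to C4, a methylene end. C5 and C2, the neighbours of the two reacting carbons, each carry one hydrogen. The fluorophenyl group sits on C9, the central atom of the chain, so it stands on neither reacting carbon and next to neither. The H1-C1 bond breaks and the H1-C4 bond forms. C1-C5, C11-C9 and C10-C2 each rise to a double bond, while C5-C11, C9-C10 and C2-C4 each drop to a single bond.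

The step drawn here, read from left to right, is a [1,7]-sigmatropic hydrogen shift.

One would expect the chain to coil into a helix that brings C1 and C4 together from opposite faces. The forecaster reasoned that the main cost should be the partial breaking of a strong carbon-hydrogen bond at C1, and it judged that some lost conjugation should add to that. The forecaster expected the fluorophenyl group on C9 to lower the barrier slightly. The fluorine should matter only marginally. The forecaster reasoned that both sides would have the same connectivity and substitution pattern, and it concluded that the step should be degenerate.

Before any number comes the convention: barriers are counted from the reactant at its lowest located minimum; unless something else is named they are given in electronic energy, in the gas phase, at ωB97M-V/def2-TZVP//B3LYP-D3(BJ)/def2-SVP. The calculation gives the step a barrier in electronic energy above the reactant at its lowest located minimum at ωB97M-V/def2-TZVP//B3LYP-D3(BJ)/def2-SVP in the gas phase that comes to 27.3 kcal/mol. The blind forecast of 24.0 kcal/mol for the barrier in electronic energy above the reactant at its lowest located minimum at ωB97M-V/def2-TZVP//B3LYP-D3(BJ)/def2-SVP in the gas phase lies 3.3 kcal/mol under the calculated value.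

Zero-point energy is the energy of vibration that every molecule keeps even in its lowest vibrational state. With this term the step has a barrier in electronic energy with zero-point energy above the reactant at its lowest located minimum at ωB97M-V/def2-TZVP//B3LYP-D3(BJ)/def2-SVP in the gas phase that comes to 25.1 kcal/mol. Going from electronic energy to electronic energy with zero-point energy at B3LYP-D3(BJ)/def2-SVP in the gas phase lowers the barrier, counted from the reactant at its lowest located minimum, by 2.2 kcal/mol.

Enthalpy comes next, with a barrier in enthalpy above the reactant at its lowest located minimum at ωB97M-V/def2-TZVP//B3LYP-D3(BJ)/def2-SVP in the gas phase that comes to 24.1 kcal/mol. Going from electronic energy to enthalpy at B3LYP-D3(BJ)/def2-SVP in the gas phase lowers the barrier, counted from the reactant at its lowest located minimum, by 3.2 kcal/mol.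

The free energy brings a barrier in free energy (harmonic, 1 atm) above the reactant at its lowest located minimum at ωB97M-V/def2-TZVP//B3LYP-D3(BJ)/def2-SVP in the gas phase that comes to 26.7 kcal/mol. Going from electronic energy to free energy (harmonic, 1 atm) at B3LYP-D3(BJ)/def2-SVP in the gas phase moves the barrier, counted from the reactant at its lowest located minimum, by 0.6 kcal/mol, which counts as about the same. The treatment of the low modes gives a barrier in free energy (low modes after Grimme, 1 atm) above the reactant at its lowest located minimum at ωB97M-V/def2-TZVP//B3LYP-D3(BJ)/def2-SVP in the gas phase that comes to 26.4 kcal/mol. Going from electronic energy to free energy (low modes after Grimme, 1 atm) at B3LYP-D3(BJ)/def2-SVP in the gas phase moves the barrier, counted from the reactant at its lowest located minimum, by 1.0 kcal/mol, which counts as about the same. The standard state is the last choice here, and the harmonic treatment then gives a barrier in free energy (harmonic, 1 M) above the reactant at its lowest located minimum at ωB97M-V/def2-TZVP//B3LYP-D3(BJ)/def2-SVP in the gas phase that comes to 26.7 kcal/mol. With the low modes treated as before, the step has a barrier in free energy (low modes after Grimme, 1 M) above the reactant at its lowest located minimum at ωB97M-V/def2-TZVP//B3LYP-D3(BJ)/def2-SVP in the gas phase that comes to 26.4 kcal/mol.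

Turning to the levels, keeping the structures of the saddle point and of the minima on both sides as B3LYP-D3(BJ)/def2-SVP gave them, the barrier in electronic energy above the reactant at its lowest located minimum in the gas phase is 20.8 kcal/mol at B3LYP-D3(BJ)/def2-SVP, 22.8 kcal/mol at B3LYP-D3(BJ)/def2-TZVP, 23.5 kcal/mol at ωB97X-D/def2-SVP, 25.3 kcal/mol at ωB97X-D/def2-TZVP and 27.3 kcal/mol at ωB97M-V/def2-TZVP. Three shifts belong to this series. To begin with, set against B3LYP-D3(BJ)/def2-SVP, B3LYP-D3(BJ)/def2-TZVP//B3LYP-D3(BJ)/def2-SVP raises the barrier, counted from the reactant at its lowest located minimum, by 2.0 kcal/mol, both in electronic energy in the gas phase. Next, set against B3LYP-D3(BJ)/def2-SVP, ωB97X-D/def2-SVP//B3LYP-D3(BJ)/def2-SVP raises the barrier, counted from the reactant at its lowest located minimum, by 2.6 kcal/mol, both in electronic energy in the gas phase. Finally, set against B3LYP-D3(BJ)/def2-SVP, ωB97X-D/def2-TZVP//B3LYP-D3(BJ)/def2-SVP raises the barrier, counted from the reactant at its lowest located minimum, by 4.5 kcal/mol, both in electronic energy in the gas phase.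

The step ends with a 0.1 kcal/mol reaction energy in electronic energy between the minima at the two ends of the path at ωB97M-V/def2-TZVP//B3LYP-D3(BJ)/def2-SVP in the gas phase. Beside it stands a 0.1 kcal/mol reaction energy in electronic energy between the minima at the two ends of the path at B3LYP-D3(BJ)/def2-SVP in the gas phase. The calculation also holds a 0.0 kcal/mol reaction energy in electronic energy between the separate, relaxed molecules of the two sides at ωB97M-V/def2-TZVP//B3LYP-D3(BJ)/def2-SVP in the gas phase. The blind forecast of 0.0 kcal/mol for the reaction energy in electronic energy between the separate, relaxed molecules of the two sides at ωB97M-V/def2-TZVP//B3LYP-D3(BJ)/def2-SVP in the gas phase is exactly the calculated value and counts as a hit.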